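The bonds to be made and broken are read off the reaction `CC(=O)[CH:1]=[N+:9]=[N-:8].CO/[CH:6]=[CH:2]/C>>CO[C@H:6]1[C@H:1](C(C)=O)[N:9]=[N:8][C@@H:2]1C`. C1-C6 forms and N8-C2 forms. C1-N9 drops to a single bond and C6-C2 drops to a single bond. N9-N8 is drawn double on both sides of the arrow, and no atom leaves either reactant, so every atom of the two reactants ends up in one molecule. The reactant `CC(=O)[CH:1]=[N+:9]=[N-:8]` is a diazoketone: C1 carries one hydrogen and the acetyl group and is bonded to N9, N9 carries a formal positive charge, and N8, at the end of the chain, carries a formal negative charge. This chain of C1, N9 and N8 has two ends, C1 and N8, and these are the atoms that take up new bonds. The reactant `C/[CH:2]=[CH:6]/OC` is an enol ether: C6 carries the methoxy group and one hydrogen, C2 carries the methyl group and one hydrogen, and the two groups are drawn trans across the double bond between C6 and C2. Three chain atoms and two alkene carbons make up the five-membered ring of the product `CO[C@@H:6]1[C@@H:2](C)[N:8]=[N:9][C@H:1]1C(C)=O`, a pyrazoline. The drawn product fixes the pairing: C1, the carbon with the acetyl group, is joined to C6, the carbon with the methoxy group, and N8 is joined to C2, the carbon with the methyl group. Read round the ring, the atoms run C1, C6, C2, N8, N9, and N9 is bonded back to C1. The acetyl and methoxy groups stand on adjacent ring carbons, and the methyl group stands on the carbon attached to N8. The product is drawn with no formal charge on any atom, and C1, C6 and C2 are stereocentres in it. This is one step, with a single transition state between the reactants and the product. At that transition state the reacting atoms form a ring of five atoms, and the carbonyl of the acetyl group is s-cis to the reacting C1-N9 bond.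

Each number in a solvent rests on single points at the gas-phase geometries, in electronic energy at B3LYP-D3(BJ)/def2-SVP, and is set against the gas phase; the barrier is counted from the complex of the two partners; up to 0.5 kcal/mol counts as about the same. The calculation gives a barrier of 26.7 kcal/mol in the gas phase for this ring formation. The conductor-like model lowers the barrier by 0.5 kcal/mol in acetonitrile and lowers it by 0.3 kcal/mol in toluene: both count as about the same as in the gas phase. SMD lowers the barrier by 1.2 kcal/mol in acetonitrile and lowers it by 0.7 kcal/mol in toluene. The two continuum models part most for acetonitrile: SMD gives a barrier 0.7 kcal/mol lower than the conductor-like model. Charges are IAO charges. The labelled atoms are C1, the carbon bearing the acetyl group; N9 and N8, the inner and the terminal nitrogen of the diazo unit; C6, the alkene carbon bearing the methoxy group; and C2, the alkene carbon bearing the methyl group; at these atoms C1-C6 forms, N8-C2 forms, C1-N9 drops to a single bond and C6-C2 drops to a single bond, with N9-N8 drawn double on both sides. Signs aside, the labelled atoms bear 0.29 e less charge at the transition state than at the reactant end of the path. Take 100 steps computed alike whose labelled atoms bear over 0.10 e less charge, signs aside, at the transition state: acetonitrile in the conductor-like model lowers the barrier in 31 of them, leaves it about the same in 36 and raises it in 33; this step is among the 36 with about the same barrier; in SMD acetonitrile lowers this step's barrier.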